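Which groups sit on the reacting atoms in `Cl[C:3]#[N+:1][O-:2].C=CC(=O)OC[CH:9]=[CH2:8]>>C=CC(=O)OC[C@@H:9]1[C:3](Cl)=[N:1][O:2][CH2:8]1`? C3 carries a chlorine and is joined to N1 by a triple bond. N1 bears a formal positive charge, and O2, the end of the chain, bears a formal negative charge and has no other substituent. C8 and C9 are the two carbons of the terminal double bond of the allyl part: C8 is a methylene end, and C9 carries one hydrogen and a methylene group that leads to the ester oxygen.

Which double bond of the ester takes part? The ester holds two carbon-carbon double bonds, one in the allyl part and one in the acryloyl part, right next to the carbonyl carbon. The product still shows the acryloyl double bond as it stands in the reactant, so the allyl double bond is the one that reacts.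

Which end of that double bond goes to which end of the chain? In the product C3 is bonded to C9 and O2 is bonded to C8. The carbon end of the chain therefore meets the carbon that bears the side chain, and the oxygen end meets the methylene end.

What does the product look like? It holds a five-membered ring that runs C9, C3, N1, O2, C8. The chlorine stays on C3, no hydrogen changes place, and N1 and O2 carry no formal charge any more. C9 is now a stereocentre, with the ester side chain as its one substituent outside the ring.

What does the saddle point look like? Both new bonds belong to the same step, and there the reacting atoms form a ring of five atoms.

How high is the barrier to joining these two ends?

No structure was relaxed in a solvent: each number there rests on single points at the gas-phase geometries and is set against the gas phase; energies are electronic, at B3LYP-D3(BJ)/def2-SVP, the barrier counted from the complex of the two partners; 0.5 kcal/mol or less counts as about the same.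

The calculation gives a barrier of 12.2 kcal/mol in the gas phase for this step.

In the conductor-like model acetonitrile lowers the barrier by 0.8 kcal/mol and toluene lowers it by 0.5 kcal/mol: the second counts as about the same as in the gas phase.

In SMD acetonitrile lowers the barrier by 1.8 kcal/mol and toluene lowers it by 1.1 kcal/mol.

For acetonitrile SMD leaves the barrier 1.0 kcal/mol below the conductor-like model's, the larger of the two gaps between the models.

The charges are IAO charges.

The labelled atoms are C3, N1 and O2 of the chlorine-bearing chain and C8 and C9 of the allyl double bond: C3-C9 and O2-C8 form, C3-N1 drops to a double bond and C9-C8 drops to a single bond.

At the transition state the labelled atoms bear 0.20 e less charge, signs aside, than at the reactant end of the path.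

Take 100 steps computed alike whose labelled atoms bear over 0.10 e less charge, signs aside, at the transition state: acetonitrile in the conductor-like model lowers the barrier in 31 of them, leaves it about the same in 36 and raises it in 33; this step is among the 31 with the lower barrier; in SMD acetonitrile lowers this step's barrier.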